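Groups first, read straight off the drawing: `CC/[N:2]=[C:6](\c1ccco1)[N:7](C)[C:5](C)=O>>CC[N:2](/[C:6](c1ccco1)=[N:7]/C)[C:5](C)=O`. The step drawn here, read from left to right, is a 1,3-shift of an acyl group between the two nitrogens of an amidine. On the left, N2 carries an ethyl group and is joined to C6 by a double bond. C6 is the carbon between the two nitrogens, and its third substituent is a furan ring, attached through the ring carbon next to the ring oxygen. That ring has five atoms, four carbons and one oxygen, and none of them is a labelled reacting atom. N7 is joined to C6 by a single bond and has two further neighbours: a methyl group and C5. C5 is the carbonyl carbon of an acetyl group, which means it bears a methyl group and a doubly bonded oxygen besides its bond to N7. Neither nitrogen bears a hydrogen, and the structure has no formal charges. So the reactant has a nitrogen with two neighbours, N2, and a nitrogen with three, N7, and the acetyl group sits on the one with three. Now the bonds that change, all in this one step. C5-N2 forms, joining the acetyl carbon to the nitrogen with the ethyl group. C5-N7 breaks. N7-C6 rises to a double bond, and C6-N2 drops to a single bond. The furan ring, the ethyl group and the methyl group on N7 take no part in these changes. New in the product are the acetyl group on N2, which now bears ethyl, acetyl and C6, and the double bond from C6 to N7, which now bears only its methyl group besides C6. On geometries from B3LYP-D3(BJ)/def2-SVP throughout: electronic energies in the gas phase, with barriers from the reactant at its lowest located minimum. Between B3LYP/def2-SVP and B3LYP-D3(BJ)/def2-SVP this step's barrier moves by +0.4 kcal/mol: from 30.2 kcal/mol to 30.6 kcal/mol. The 49 steps of its class computed alike show +0.1 kcal/mol in the median for that change, eight of ten between -0.8 kcal/mol and +0.8 kcal/mol: this step lies inside that span. Between B3LYP/def2-SVP and B3LYP-D3(BJ)/def2-SVP the class's median move is small, +0.1 kcal/mol: on a next step of this class computed alike it is the allowance that counts: 0.9 kcal/mol around the barrier at B3LYP/def2-SVP with the median added, as in eight of ten or more of these steps. This step's own sum, 30.3 kcal/mol, misses its barrier at B3LYP-D3(BJ)/def2-SVP by 0.3 kcal/mol: within the allowance; without the median added the miss is 0.4 kcal/mol; this step is itself among the 49 steps counted.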